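`COC(=O)[C@H:1]([F:7])[CH2:5][SiH3:9]`

On this small chain, C1 carries a fluorine, F7, one hydrogen and a methyl ester group, and it is a stereocentre as drawn. Its neighbour C5 is a methylene carbon carrying the silyl group, whose silicon, Si9, has three hydrogens. The reaction as drawn is `COC(=O)[C@H:1]([F:7])[CH2:5][SiH3:9]>>COC(=O)[CH:1]=[CH2:5].[F:7][SiH3:9]`. The step drawn here, read from left to right, is a four-centre beta-elimination of a 2-substituted ethylsilane. Fluorine passes from carbon to silicon: the C1-F7 bond breaks and the Si9-F7 bond forms. Silicon parts from carbon as the Si9-C5 bond breaks. C5-C1 rises to a double bond. The new alkene, `[CH2:5]=[CH:1]C(=O)OC`, is methyl acrylate, with C1 bearing the ester group and one hydrogen, and C5 now a terminal methylene. The other product, `[F:7][SiH3:9]`, is fluorosilane, with silicon now bearing F7 in place of C5. Geometries from B3LYP-D3(BJ)/def2-SVP; on them electronic energies in the gas phase, barriers from the reactant at its lowest located minimum. Between B3LYP-D3(BJ)/def2-SVP and ωB97M-V/def2-TZVP this step's barrier moves by -1.2 kcal/mol: from 35.7 kcal/mol to 34.5 kcal/mol. The class's own record, 114 steps computed alike: a median move of +1.3 kcal/mol, eight of ten from -1.9 kcal/mol to +3.1 kcal/mol: this step lies inside that span. A median move of +1.3 kcal/mol is less than the scatter around it: the allowance counts for more than the median; what carries over to a next step computed alike is the barrier at B3LYP-D3(BJ)/def2-SVP plus the class's median, with an allowance of 3.2 kcal/mol, as an estimate of the barrier at ωB97M-V/def2-TZVP: in the class itself that held for eight of ten or more of the steps. For this step the sum of 35.7 kcal/mol and the median is 37.0 kcal/mol; the barrier at ωB97M-V/def2-TZVP is 34.5 kcal/mol, 2.5 kcal/mol away, within the allowance; without the median the distance is 1.2 kcal/mol; for this one step adding the median widens the miss. This step is not among the 114 steps counted.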